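Could you walk me through what happens when these two molecules meet?

Gladly, and we start from the drawing: `CC(C)/[CH:8]=[N+:7](\C)[CH2-:6].C[C:9]#[CH:4]>>CC(C)[C@@H:8]1[N:7](C)[CH2:6][CH:4]=[C:9]1C`. Take the partner on the left, `[CH2-:6]/[N+:7](C)=[CH:8]/C(C)C`. C8 carries an isopropyl group and one hydrogen and is double-bonded to N7. N7 carries a methyl group and the positive charge, and C6 is a methylene end with the negative charge. The partner on the right, `[CH:4]#[C:9]C`, has a methyl group on C9 and a hydrogen on C4, and the triple bond C9-C4 joins these two carbons.

As drawn, from left to right, this step is a 1,3-dipolar cycloaddition of an azomethine ylide to an alkyne.

Now look at the product, `C[C:9]1=[CH:4][CH2:6][N:7](C)[C@H:8]1C(C)C`, which holds a ring of five atoms. Walk round that ring and you meet C8, N7, C6, C4 and C9, then C8 again. Two bonds form, C8-C9 and C6-C4. Note which end goes where: C8, with its isopropyl group, binds C9, with its methyl group, and the methylene carbon C6 binds C4, with its hydrogen. C8-N7 drops to a single bond. C9-C4, triple as drawn in the alkyne, is a double bond in the product. The product as drawn has no formal charges on N7 or C6.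

That much the structures give us. For the numbers, a word on conventions: the level is B3LYP-D3(BJ)/def2-SVP in the gas phase, the energies are given in electronic energy and a barrier is counted from the complex of the two partners, unless something else is named. Also, bond orders are Wiberg bond orders in the IAO basis.

Where does the transition state lie on the path? The transition state is reached at 25% of the stretch of the path in which the bonds change. And how far have the bond changes come there? Judged by how far the bond changes have come at the transition state, 18% on average (under 40% early, over 60% late), the transition state is early; the per cent of the stretch says where it lies on the way, which is another measure. How high is the climb to it? The calculation puts it at a 5.5 kcal/mol barrier above the complex of the two partners, in electronic energy at B3LYP-D3(BJ)/def2-SVP in the gas phase. Alongside it stands a 6.7 kcal/mol barrier above the complex of the two partners, in electronic energy at ωB97M-V/def2-TZVP//B3LYP-D3(BJ)/def2-SVP in the gas phase. The path runs in one stage.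

Now look at the two new bonds, C8-C9 and C6-C4. 25% into the stretch of the path in which the bonds change, the electronic energy at B3LYP-D3(BJ)/def2-SVP in the gas phase stands at 5.5 kcal/mol above the complex of the two partners; C8-C9 is 2.67 Å long (bond order 0.17), C6-C4 is 2.47 Å long (0.21).

Then look again at C8-C9 and C6-C4. 75% into that stretch the energy stands at -33.5 kcal/mol; C8-C9 is 2.11 Å long (bond order 0.72), C6-C4 is 1.70 Å long (0.89).

From the point at 75% of that stretch the energy has 40.1 kcal/mol yet to fall to the minimum at the product end of the path. The step comes out with a reaction energy that comes to -73.6 kcal/mol between the minima at the two ends of the path, in electronic energy at B3LYP-D3(BJ)/def2-SVP in the gas phase.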